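Here is today's step, with its atoms labelled: `CN(C)C(=O)c1ccc[n:8]c1.C[CH2:9][Br:1]>>CN(C)C(=O)c1ccc[n+:8]([CH2:9]C)c1.[Br-:1]`. Look at it the way the forecaster did, with nothing but the drawing in front of you. The forecaster thought that the ring nitrogen N8 would attack the carbon C9 and drive out the bromine as bromide. The step drawn here, read from left to right, is a Menshutkin-type alkylation of an azine at nitrogen by an alkyl halide. Partner A is `CN(C)C(=O)c1ccc[n:8]c1`, which bears N8, and partner B is `C[CH2:9][Br:1]`, which bears Br1 and C9.

What can you read straight off the drawing? Partner A has a ring of six atoms, and one ring carbon lies between N8 and the carbon that bears the dimethylamide group. In partner B, C9 carries Br1 and a methyl group. N8-C9 forms and C9-Br1 breaks.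

So what about the height of the barrier? The forecaster reasoned that the amide group would pull on the ring by induction and conjugation. From its ring position the group should act less directly on the lone pair of N8, but the forecaster judged that N8 would still be somewhat less nucleophilic than in the unsubstituted ring. That should push the barrier up a little. C9 was expected to be an accessible primary carbon, and the methyl group on it should get in the way only slightly. Bromide should be a good leaving group. The forecaster inferred a single figure for the barrier from these points.

And the transition state? A primary carbon with a moderately weak nitrogen nucleophile and a good leaving group should give a central transition state of fairly symmetric shape. C9-Br1 should be stretched from its normal length. The forecaster pictured N8-C9 as still long compared with the same bond in the product.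

Now you can open the calculation, and you begin with the energy. What follows is electronic energy at ωB97X-D/def2-TZVP on geometries from B3LYP-D3(BJ)/ma-def2-SVP (with p functions on hydrogen) in a conductor-like polarizable continuum model of acetonitrile wherever nothing else is named, with each barrier counted from the separated molecules; the geometries were optimised in that medium too. Start with the continuum itself: going from the gas phase to a conductor-like polarizable continuum model of acetonitrile at B3LYP-D3(BJ)/ma-def2-SVP (with p functions on hydrogen), both on the geometries optimised in a conductor-like polarizable continuum model of acetonitrile, in electronic energy, lowers the barrier, counted from the separated molecules, by 7.5 kcal/mol. How high is the climb, then? With the saddle point and the minima on both sides kept as optimised at B3LYP-D3(BJ)/ma-def2-SVP (with p functions on hydrogen), the barrier in electronic energy above the separated molecules in a conductor-like polarizable continuum model of acetonitrile comes to 11.8 kcal/mol at B3LYP-D3(BJ)/ma-def2-SVP (with p functions on hydrogen), 12.7 kcal/mol at B3LYP-D3(BJ)/def2-TZVP, 18.2 kcal/mol at M06-2X/def2-TZVP, 15.8 kcal/mol at PBE0-D3(BJ)/def2-TZVP and 18.0 kcal/mol at ωB97X-D/def2-TZVP. The blind forecast of 22.0 kcal/mol for the barrier in electronic energy above the separated molecules at ωB97X-D/def2-TZVP//B3LYP-D3(BJ)/ma-def2-SVP (with p functions on hydrogen) in a conductor-like polarizable continuum model of acetonitrile was 4.0 kcal/mol too high. For the step as a whole, the calculation has a reaction energy of -19.1 kcal/mol in electronic energy between the separate, relaxed molecules of the two sides at ωB97X-D/def2-TZVP//B3LYP-D3(BJ)/ma-def2-SVP (with p functions on hydrogen) in a conductor-like polarizable continuum model of acetonitrile.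

Turn now to the geometry, and follow the bromine as it leaves. The computed path starts from a C9-Br1 distance of 1.99 Å at the reactant end of the path and arrives at a C9-Br1 distance of 2.50 Å at the transition state. The forecast of 2.45 Å for C9-Br1 was 0.05 Å too short, which counts as a hit. What about the bond being made? For that one, the path ends on an N8-C9 distance of 1.49 Å at the product end of the path and passes through an N8-C9 distance of 2.22 Å at the transition state. The forecast of 2.15 Å for N8-C9 was 0.07 Å too short, which counts as a hit. Across C9, the optimised structure has an angle N8-C9-Br1 of 162° at the transition state.

Next, the electrons. Charges are IAO charges and bond orders are Wiberg bond orders in the IAO basis, at B3LYP-D3(BJ)/ma-def2-SVP (with p functions on hydrogen). How much has moved from one molecule to the other? Partner A has given up 0.23 e of charge at the transition state, and partner B has taken up 0.23 e of charge at the transition state. Look at the atoms one by one. The calculation shows Br1 with a charge of -0.15 e at the reactant end of the path, and then Br1 with a charge of -0.63 e at the transition state. On the attacking side you find N8 with a charge of -0.32 e at the reactant end of the path, and then N8 with a charge of -0.19 e at the transition state.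

Finally, how far have the two bonds come? The saddle structure carries N8-C9 with a bond order of 0.29 and C9-Br1 with a bond order of 0.48. N8-C9 stands at 31% of its change in bond order, and C9-Br1 stands at 50% of its change in bond order. The two forming and breaking bonds have made 40% of their change in bond order on average. The blind forecast that the transition state would be central holds: this is a central transition state.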